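Start with the groups on the reacting atoms. In `CC[CH:4]=[N+:1]=[N-:6]` the carbon end C4 carries an ethyl group and a hydrogen, and it is bonded to N1, which is bonded to the terminal N6. In `C[C:3](C)=[CH2:7]` the alkene carbon C3 carries two methyl groups, while its partner C7 is a bare methylene end.

Which ways can these two molecules join? The two alkene ends can meet C4 and N6 in two orientations. On the substituted carbon at nitrogen path, C4-C7 and N6-C3 form: `CC[CH:4]=[N+:1]=[N-:6].C[C:3](C)=[CH2:7]>>CC[C@@H:4]1[N:1]=[N:6][C:3](C)(C)[CH2:7]1`. On the substituted carbon at carbon path, C4-C3 and N6-C7 form: `CC[CH:4]=[N+:1]=[N-:6].C[C:3](C)=[CH2:7]>>CC[C@H:4]1[N:1]=[N:6][CH2:7][C:3]1(C)C`. Each transition state has a ring of five reacting atoms. In `CC[C@H:4]1[CH2:7][C:3](C)(C)[N:6]=[N:1]1` the methylene C7 stands between C4 and C3, and in `CC[C@H:4]1[N:1]=[N:6][CH2:7][C:3]1(C)C` C4 and C3 are bonded to each other.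

What would one expect from the structures alone? The forecaster reasoned that C4 would carry the largest frontier orbital lobe of its molecule. It reasoned that the two methyl groups on C3 would enlarge the lobe on C7. The forecaster argued that a bond from C4 to C7 would pair large lobe with large lobe. It thought that a bond from C4 to C3 would join a carbon bearing an ethyl group to a carbon bearing two methyl groups, and that the slim N6 would meet C3 on the rival path. The forecaster expected that the substituted carbon at nitrogen path would have the clearly lower barrier.

Now the energies. Unless something else is named, an energy here is an electronic energy at ωB97M-V/def2-TZVP on geometries from B3LYP-D3(BJ)/def2-SVP in the gas phase, and a barrier is counted from the separated molecules. The blind forecast that the substituted carbon at nitrogen path would have the lower barrier holds: the barrier in electronic energy above the separated molecules at ωB97M-V/def2-TZVP//B3LYP-D3(BJ)/def2-SVP in the gas phase on the substituted carbon at nitrogen path, 15.6 kcal/mol, is lower than that on the substituted carbon at carbon path, 18.3 kcal/mol. On the gap, the blind forecast of 3.5 kcal/mol for the gap by which the substituted carbon at nitrogen path would lie below the other, both barriers taken in electronic energy above the separated molecules at ωB97M-V/def2-TZVP//B3LYP-D3(BJ)/def2-SVP in the gas phase, came out 0.8 kcal/mol too large, which counts as a hit.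

Next, the saddle points. By bond order is meant the Wiberg bond order in the IAO basis, by charge the IAO charge, at B3LYP-D3(BJ)/def2-SVP. How far have the new bonds come there? C4-C7 has made 34% of its change in bond order at the transition state of the substituted carbon at nitrogen path, and N6-C3 has made 27% of its change in bond order. C4-C3 has made 35% of its change in bond order at the transition state of the substituted carbon at carbon path, and N6-C7 has made 33% of its change in bond order. C4-C3 and N6-C7 are about equally far along at the transition state of the substituted carbon at carbon path. For the position of the saddle points along the two paths, the transition state is early in both paths.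

Back to the two barriers, side by side. The barrier in electronic energy above the separated molecules at ωB97M-V/def2-TZVP//B3LYP-D3(BJ)/def2-SVP in the gas phase of the substituted carbon at carbon path lies 2.7 kcal/mol above that of the substituted carbon at nitrogen path. The substituted carbon at nitrogen path is favoured over the substituted carbon at carbon path, of the paths computed.

And the charges on the reacting atoms? The charge on C4 at the transition state of the substituted carbon at nitrogen path, -0.12 e, and that at the transition state of the substituted carbon at carbon path, -0.14 e, are about the same. The charge on N6 at the transition state of the substituted carbon at carbon path, -0.10 e, is more positive than that at the transition state of the substituted carbon at nitrogen path, -0.13 e. The two alkene ends, C7 and then C3, show -0.31 e on C7 at the transition state of the substituted carbon at nitrogen path and 0.02 e on C3. In the same sequence, the rival path shows -0.32 e on C7 at the transition state of the substituted carbon at carbon path and 0.01 e on C3.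

How do the two ring products compare? The reaction energy in electronic energy between the separate, relaxed molecules of the two sides at ωB97M-V/def2-TZVP//B3LYP-D3(BJ)/def2-SVP in the gas phase on the substituted carbon at carbon path, -39.0 kcal/mol, is higher than that on the substituted carbon at nitrogen path, -42.6 kcal/mol.

And the barriers from the method that gave the geometries? The barrier in electronic energy above the separated molecules at B3LYP-D3(BJ)/def2-SVP in the gas phase on the substituted carbon at nitrogen path, 11.7 kcal/mol, is lower than that on the substituted carbon at carbon path, 14.5 kcal/mol.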